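`C[c:1]1[n:6][cH:2][cH:11][n:9][n:8]1.O=[N+]([O-])/[CH:10]=[CH:7]/C(F)(F)F>>C[C@:1]12[N:6]=[CH:2][C@H:11]([N:9]=[N:8]1)[C@@H:10]([N+](=O)[O-])[C@@H:7]2C(F)(F)F`

`C[c:1]1[n:6][cH:2][cH:11][n:9][n:8]1.CC/[CH:7]=[CH:10]/[N+](=O)[O-]>>CC[C@H:7]1[C@:1]2(C)[N:6]=[CH:2][C@@H:11]([N:9]=[N:8]2)[C@@H:10]1[N+](=O)[O-]`

Taken from left to right as drawn, each of the two reactions is a Diels-Alder reaction of an azine with an alkene or allene.

A single group separates the two reactions: the substituent on C7 is a trifluoromethyl group in the trifluoromethyl member and an ethyl group in the ethyl member. The left-hand side of each reaction holds two separate molecules. One of them, common to both members, is a six-membered ring running C1, N6, C2, C11, N9, N8, with a methyl group on C1. The other is an open-chain alkene with a double bond between C7 and C10, a nitro group on C10 and the varied group on C7. The right-hand side of each reaction holds one bicyclic molecule. Its bridgeheads are C1 and C11, and three bridges of two atoms each join them: N6 and C2, N8 and N9, C10 and C7. The right-hand side has two bonds that the left-hand side has not: C1-C7 forms, and C11-C10 forms. Every pair of atoms bonded on the left-hand side is still bonded on the right-hand side. C1-N8, C1-N6, N9-C11, C2-C11 and C7-C10 each drop to a single bond. N8-N9 and N6-C2 each rise to a double bond. The varied group stands on C7 on both sides, so it is attached directly to an atom whose bonds change. On the left-hand side, C7 is an alkene carbon; on the right-hand side, it is a bridge carbon bonded to the bridgehead C1 and to C10.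

Gas phase and electronic energy are common to the four reaction energies; lower means further towards the negative; at 1.0 kcal/mol or less apart, two reaction energies are too close to call; a reaction energy is, for both members, the difference between the separate, relaxed molecules of the two sides, left-hand side subtracted from right-hand side; the structures of reactants and products were optimised once, at B3LYP-D3(BJ)/def2-SVP, and both levels use them. At B3LYP/def2-SVP the reaction energy of the trifluoromethyl member is -5.5 kcal/mol and that of the ethyl member 0.0 kcal/mol; the two differ by 5.5 kcal/mol, with the trifluoromethyl member the lower. At B3LYP-D3(BJ)/def2-SVP the trifluoromethyl member shows a reaction energy of -16.7 kcal/mol, the ethyl member one of -12.2 kcal/mol, so that the trifluoromethyl member lies 4.5 kcal/mol lower. The ethyl member's reaction energy less the trifluoromethyl member's equals the energy of an exchange on paper, in which the ethyl member's reaction runs forwards and the trifluoromethyl member's backwards. From B3LYP/def2-SVP to B3LYP-D3(BJ)/def2-SVP, -11.2 kcal/mol is the shift of the trifluoromethyl member's reaction energy and -12.2 kcal/mol that of the ethyl member's; the difference was +5.5 kcal/mol and becomes +4.5 kcal/mol: a change of 1.0 kcal/mol. Within the class (319 counted pairs from 277 reactions), signs aside, the median is 10.3 kcal/mol for a reaction energy's shift and 1.0 kcal/mol for a difference's change, and 2.0 kcal/mol bounds the change in eight pairs out of ten; for the 261 pairs that can be ranked at B3LYP/def2-SVP, the ranking at B3LYP-D3(BJ)/def2-SVP is the same in 209, reversed in 1 and too close to call in 51; this pair is one of the pairs counted for the class. For a pair of the class that was not counted, no correction is applied: the difference at B3LYP/def2-SVP is taken over at B3LYP-D3(BJ)/def2-SVP, and eight times out of ten that misses by 2.0 kcal/mol or less; the lower member stays the lower in 209 of 261 pairs that can be ranked; single reaction energies are shifted at least twice as much, 10.3 kcal/mol against 1.0 kcal/mol in the median; the accuracy of either level is not what these counts test. The rule, applied to this pair, misses by 1.0 kcal/mol, within the 2.0 kcal/mol allowed; the trifluoromethyl member stays the lower member, at B3LYP/def2-SVP and at B3LYP-D3(BJ)/def2-SVP.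

How often such an estimate holds was counted on some computed cases of the class; for further cases it may hold less often.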